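Let us begin with what the forecaster has in front of it: the structures, the bond that forms, the level and the medium, and not one number from the calculation. On the board stands `C1CN(C)CCN1[c:4]1[cH:1][cH:6]c(cc1)-c1cncc(-c2ccc(cc2)C(N)=O)n1.[CH3:3]>>C1CN(CCN1[C:4]1[C@H:1]([CH:6]C(c2nc(-c3ccc(cc3)C(=O)N)cnc2)=CC=1)[CH3:3])C`. The change drawn is an addition of a small carbon radical to a carbon of a six-membered aromatic ring. The methyl carbon is C3, and the ring carbon it bonds to is C1. C1 has two ring neighbours: C4, which bears a nitrogen of the piperazine, and C6, whose other neighbour bears the pyrazine.

Now we follow the forecaster's reasoning. The forecaster reasoned that the methyl radical is small, reactive and nearly neutral in polarity. It expected the barrier to stay close to that for addition to plain benzene. The forecaster thought that the amino nitrogen on C4 would add only a small stabilization at the saddle point. It argued that the piperazine ring beside C1 would add a small penalty of its own. The forecaster assumed that the pyrazine would give essentially no direct delocalization of the radical. It judged that the extended conjugation of the substrate would matter only slightly. The forecaster concluded that the stabilization and the penalty would nearly cancel. It reasoned that an exothermic step should have an early transition state, with the forming C1-C3 bond long.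

We turn to the calculation. The coordinates and energies are those of a neural network potential named OrbMol v2. On our board, barriers count from the isolated molecules, in gas-phase electronic energy.

How high is the step? We write up a barrier of 7.9 kcal/mol. The blind forecast of 7.5 kcal/mol for the barrier came out 0.4 kcal/mol too low. Beside that figure goes a -16.3 kcal/mol reaction energy, between the separated, relaxed molecules of both sides. The path started from a single starting conformer.

Next, the ring. In the product C1 carries the methyl group and is joined to C4 and C6 by single bonds. On one side of C1 we read a C1-C6 distance of 1.38 Å at the reactant end, a C1-C6 distance of 1.41 Å in the transition state and a C1-C6 distance of 1.50 Å at the product end of the path. On the other side we read a C4-C1 distance of 1.41 Å at the path's start, a C4-C1 distance of 1.43 Å in the transition structure and a C4-C1 distance of 1.51 Å at the product end of the path.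

The new bond remains. For this pair of atoms our pictures show C1-C3 at 1.55 Å in the path's last minimum and a C1-C3 distance of 2.19 Å at the transition state. The guess of 2.30 Å for C1-C3 came out 0.11 Å too long. The potential was trained to match ωB97M-V with def2-TZVPD. A correction fitted to DFT on steps of this kind raised the energy of the separated reactants by four tenths of a kcal/mol.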